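The reactant `COC(=O)[C:6]1=[C:4](C(F)(F)F)[C@H:2]2[CH:3]=[CH:10][C@@H:1]1[CH2:8][CH2:9]2` carries a methyl ester on C6 and a trifluoromethyl group on C4, the two carbons of one ring double bond, and these two carbons stand next to the bridgehead carbons C1 and C2. The reaction as drawn is `COC(=O)[C:6]1=[C:4](C(F)(F)F)[C@H:2]2[CH:3]=[CH:10][C@@H:1]1[CH2:8][CH2:9]2>>COC(=O)[c:6]1[c:4](C(F)(F)F)[cH:2][cH:3][cH:10][cH:1]1.[CH2:8]=[CH2:9]`. The step drawn here, read from left to right, is a retro-Diels-Alder loss of an alkene from a bicyclooctadiene to an arene. Three two-carbon bridges join C1 and C2 in this single bicyclic molecule: C4 and C6, drawn with a double bond; C3 and C10, also drawn with a double bond and bearing one hydrogen each; and C8 and C9, two methylene groups joined by a single bond. Each of C1 and C2 bears one hydrogen and no other substituent. C1 and C2 are the two stereocentres of the reactant, and the product side has none. Two molecules stand on the product side. One is `COC(=O)[c:6]1[cH:1][cH:10][cH:3][cH:2][c:4]1C(F)(F)F`, a methyl benzoate whose ring is built from C1, C2, C3, C4, C6 and C10; the other is ethene, `[CH2:8]=[CH2:9]`, made of C8 and C9. Two bonds break, C2-C9 and C1-C8, and no bond forms between atoms that were unbonded in the reactant. C8-C9 rises to a double bond in ethene. C2-C4, C2-C3, C6-C1 and C1-C10, drawn single in the reactant, gain double-bond character in the arene, while C4-C6 and C10-C3, drawn double there, become ring bonds of the same arene. The class is one in which one molecule becomes two; the two reaction energies told here are taken between the separate, relaxed molecules of the two sides, as the product side's energy less the reactant side's; energies, geometries and harmonic frequencies alike come from B3LYP-D3(BJ)/def2-SVP, gas phase; free energies are for ideal gases at 298.15 K, each species at 1 atm. This step has an electronic reaction energy of 1.2 kcal/mol; in free energy it stands at -14.8 kcal/mol: a correction of -16.0 kcal/mol. -12.8 kcal/mol is the entropy term by itself: splitting one molecule into two trades vibration for translation and rotation; beside the entropy term stands -3.2 kcal/mol of zero-point energy and thermal enthalpy. For the 8,144 computed steps of whatever class in which one molecule becomes two, the largest with 24 non-hydrogen atoms, around a median of -15.1 kcal/mol, four in five of the corrections lie from -17.1 kcal/mol to -13.3 kcal/mol; so a step of no known class is estimated by its electronic reaction energy less 15.1 kcal/mol, with 2.0 kcal/mol as the margin. That margin comes from the steps counted, most of which lose a small molecule, and does not hold for every class: many steps that split a molecule take off about 18 kcal/mol. In this one class 149 steps are counted: median correction -16.5 kcal/mol, four fifths of them between -17.0 kcal/mol and -15.8 kcal/mol; this step lies inside that range. Knowing the class sharpens the estimate: take 16.5 kcal/mol off the electronic reaction energy of a further step to reach the one in free energy, margin 0.7 kcal/mol (how far that range reaches from its median); such a margin covers the correction alone and says nothing of how accurate either reaction energy is. The coarser rule, worked on this step, gives -13.9 kcal/mol where the calculation has -14.8 kcal/mol: 0.9 kcal/mol apart, inside the coarser rule's margin of 2.0 kcal/mol. The class's rule on this step: 1.2 kcal/mol less 16.5 kcal/mol gives -15.3 kcal/mol, 0.5 kcal/mol from the computed -14.8 kcal/mol, inside the class's margin of 0.7 kcal/mol; of the two the class's rule lands nearer.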